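I start where the forecaster started, with the drawing: `c1ccc(O/[CH:5]=[CH:1]/[CH:2]=[CH2:8])cc1.FC(F)[CH:4]=[O:3]>>FC(F)[C@H:4]1[C@@H:5](Oc2ccccc2)[CH:1]=[CH:2][CH2:8][O:3]1`.

The step drawn here, read from left to right, is a hetero-Diels-Alder reaction of a diene with a heterodienophile.

Partner A is `[CH2:8]=[CH:2]/[CH:1]=[CH:5]/Oc1ccccc1`, which bears C1, C2, C5 and C8, and partner B is `[O:3]=[CH:4]C(F)F`, which bears O3 and C4.

The forecaster reasoned that the phenoxy group should make the diene electron-rich. It reasoned that the two fluorines should make the carbonyl carbon strongly electrophilic. The forecaster concluded that donation from the diene into the carbonyl should govern the step.

I pause on the drawing and commit to what it shows. The phenoxy group stands on C5. The difluoromethyl group stands on C4. C5-C4 forms. C8-O3 forms. C1-C2 rises to a double bond. C5-C1 drops to a single bond. C2-C8 drops to a single bond. C4-O3 drops to a single bond. The product ring has six atoms: O3, C4, C5, C1, C2 and C8.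

Back to the forecaster. It reasoned that C4 should be the acceptor end of the carbonyl. It expected C5-C4 to run ahead at the transition state. It expected C8-O3 to lag behind with a clearly greater length. The forecaster judged that O3 should be the less electrophilic end and should simply follow as the ring closes.

Then the overall look of the transition state. The forecaster argued that the energy released by forming two sigma bonds and a ring should balance against the barrier. It concluded that the transition state should be central.

Then the height. The forecaster reasoned that an activated aldehyde meeting this diene should face a barrier below that of a plain all-carbon cycloaddition. It guessed a single figure for that barrier.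

Now I go to the calculation, one question at a time. Lengths come first, and I begin with the carbon-carbon contact.

The optimised saddle point has C5-C4 measuring 2.08 Å at the transition state. The forecast of 2.10 Å for C5-C4 turned out 0.02 Å too long, which counts as a hit.

The carbon-oxygen contact is my next question. In the same structure I read C8-O3 measuring 2.00 Å. The forecast of 2.45 Å for C8-O3 turned out 0.45 Å too long.

I want the finished ring beside those two. It has C5-C4 measuring 1.55 Å at the product end of the path and C8-O3 measuring 1.42 Å.

Lengths alone leave me short of a measure of progress, so I need one. By bond order is meant the Wiberg bond order in the IAO basis, by charge the IAO charge, at B3LYP-D3(BJ)/def2-SVP.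

The saddle point carries a bond order of 0.43 for C5-C4 at the transition state and a bond order of 0.38 for C8-O3. I convert those into progress. C5-C4 stands at 44% of its change in bond order, and C8-O3 stands at 39% of its change in bond order. One figure for the pair: on average the two forming bonds stand at 42% of their change in bond order.

That brings me to the look of the saddle point. The blind forecast that the transition state would be central holds: this is a central transition state.

How does the path run? Along the path the bonds change in one stage. I look at the two new bonds once again. Along the path C5-C4 and C8-O3 change together.

The diene chain is next. The saddle point has a bond order of 1.45 for C1-C2 at the transition state, a bond order of 1.33 for C5-C1 and a bond order of 1.45 for C2-C8. The carbonyl of partner B shows a bond order of 1.43 for C4-O3.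

Now the charge on each partner. Partner A has given up 0.25 e of charge at the transition state, and partner B has taken up 0.25 e of charge at the transition state.

I am done with structure, so I turn to energy. Unless something else is named, barriers are counted from the separated molecules and given in electronic energy, in the gas phase, at ωB97M-V/def2-TZVP//B3LYP-D3(BJ)/def2-SVP.

I split the climb into distortion and interaction. The 27.2 kcal/mol of electronic energy to distort partner A, the 13.8 kcal/mol of electronic energy to distort partner B and the electronic interaction energy of -25.2 kcal/mol between them add up to the barrier of 15.8 kcal/mol in electronic energy above the separated molecules at B3LYP-D3(BJ)/def2-SVP in the gas phase. I compare the two distortion costs. The electronic distortion energy of partner B at B3LYP-D3(BJ)/def2-SVP in the gas phase, 13.8 kcal/mol, is smaller than that of partner A, 27.2 kcal/mol.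

The whole step carries a -30.8 kcal/mol reaction energy between the separate, relaxed molecules of the two sides, in electronic energy at ωB97M-V/def2-TZVP//B3LYP-D3(BJ)/def2-SVP in the gas phase.

Then the medium. At B3LYP-D3(BJ)/def2-SVP, in electronic energy, the SMD (solvation model based on density) continuum model of acetonitrile in place of the gas phase moves the barrier, counted from the separated molecules, by 0.8 kcal/mol: the two values count as about the same. One further solvent. At B3LYP-D3(BJ)/def2-SVP, in electronic energy, the SMD (solvation model based on density) continuum model of toluene in place of the gas phase moves the barrier, counted from the separated molecules, by 0.1 kcal/mol: the two values count as about the same.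

Only the height itself remains, and I take it level by level. Level after level on the same structures (the saddle point and the minima on both sides, from B3LYP-D3(BJ)/def2-SVP), the barrier in electronic energy above the separated molecules in the gas phase reads 15.8 kcal/mol at B3LYP-D3(BJ)/def2-SVP, 20.7 kcal/mol at B3LYP-D3(BJ)/def2-TZVP, 22.1 kcal/mol at M06-2X/def2-TZVP, 24.1 kcal/mol at ωB97X-D/def2-TZVP and 22.4 kcal/mol at ωB97M-V/def2-TZVP. The blind forecast of 17.0 kcal/mol for the barrier in electronic energy above the separated molecules at ωB97M-V/def2-TZVP//B3LYP-D3(BJ)/def2-SVP in the gas phase turned out 5.4 kcal/mol too low.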